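`CO/[CH:3]=[CH:5]\[CH:7]=[CH2:2].FC[CH:9]=[O:1]`

A methoxy group sits on C3 and a fluoromethyl group on C9 in `CO/[CH:3]=[CH:5]\[CH:7]=[CH2:2].FC[CH:9]=[O:1]>>CO[C@@H:3]1[CH:5]=[CH:7][CH2:2][O:1][C@H:9]1CF`. C3 is one end of the diene, C2 is its unsubstituted methylene end, and C9 is doubly bonded to O1. The bonds C3-C9 and C2-O1 form and close a six-membered ring that contains one oxygen atom. C5-C7 rises to a double bond, while C3-C5, C7-C2 and C9-O1 each drop to a single bond. The step drawn here, read from left to right, is a hetero-Diels-Alder reaction of a diene with a heterodienophile.

The forecaster reasoned that the fluoromethyl group makes the aldehyde a better partner than a plain alkyl aldehyde. That should lower the barrier. The forecaster judged a thermal addition to a carbonyl group demanding. The methoxy group should activate the diene, but it should also cost some energy at a terminus that must pyramidalize. The forecaster reasoned that two pi bonds become two sigma bonds, and that one would be a strong carbon-oxygen bond. It concluded that the step should be clearly exothermic.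

Unless the sentence names something else, read every energy as electronic energy at ωB97M-V/def2-TZVP on geometries from B3LYP-D3(BJ)/def2-SVP in the gas phase and every barrier as measured from the separated molecules. The calculation finds a barrier of 26.5 kcal/mol at ωB97M-V/def2-TZVP//B3LYP-D3(BJ)/def2-SVP in the gas phase, in electronic energy, above the separated molecules. The blind forecast of 22.0 kcal/mol for the barrier in electronic energy above the separated molecules at ωB97M-V/def2-TZVP//B3LYP-D3(BJ)/def2-SVP in the gas phase lies 4.5 kcal/mol under the calculated value.

Zero-point energy is the energy of vibration that every molecule retains in its lowest vibrational state. With that term, the climb comes out as a barrier of 29.2 kcal/mol at ωB97M-V/def2-TZVP//B3LYP-D3(BJ)/def2-SVP in the gas phase, in electronic energy with zero-point energy, above the separated molecules. Enthalpy brings a barrier of 27.8 kcal/mol at ωB97M-V/def2-TZVP//B3LYP-D3(BJ)/def2-SVP in the gas phase, in enthalpy, above the separated molecules. The free-energy value is a barrier of 43.7 kcal/mol at ωB97M-V/def2-TZVP//B3LYP-D3(BJ)/def2-SVP in the gas phase, in free energy (harmonic, 1 atm), above the separated molecules. Treating the low modes after Grimme yields a barrier of 43.5 kcal/mol at ωB97M-V/def2-TZVP//B3LYP-D3(BJ)/def2-SVP in the gas phase, in free energy (low modes after Grimme, 1 atm), above the separated molecules. Changing the standard state gives a barrier of 41.8 kcal/mol at ωB97M-V/def2-TZVP//B3LYP-D3(BJ)/def2-SVP in the gas phase, in free energy (harmonic, 1 M), above the separated molecules and a barrier of 41.6 kcal/mol at ωB97M-V/def2-TZVP//B3LYP-D3(BJ)/def2-SVP in the gas phase, in free energy (low modes after Grimme, 1 M), above the separated molecules.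

The count can also start from the complex that the two partners form. Starting there, the saddle point stands at a barrier of 31.8 kcal/mol at ωB97M-V/def2-TZVP//B3LYP-D3(BJ)/def2-SVP in the gas phase, in electronic energy, above the complex of the two partners. Its free-energy counterpart is a barrier of 36.4 kcal/mol at ωB97M-V/def2-TZVP//B3LYP-D3(BJ)/def2-SVP in the gas phase, in free energy (harmonic, 1 atm), above the complex of the two partners.

What remains is where the step leads. The reaction has a -26.7 kcal/mol reaction energy at ωB97M-V/def2-TZVP//B3LYP-D3(BJ)/def2-SVP in the gas phase, in electronic energy, between the separate, relaxed molecules of the two sides. The blind forecast of -20.0 kcal/mol for the reaction energy in electronic energy between the separate, relaxed molecules of the two sides at ωB97M-V/def2-TZVP//B3LYP-D3(BJ)/def2-SVP in the gas phase lies 6.7 kcal/mol over the calculated value. The path shows a -18.4 kcal/mol reaction energy at ωB97M-V/def2-TZVP//B3LYP-D3(BJ)/def2-SVP in the gas phase, in electronic energy, between the minima at the two ends of the path.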